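I start with what is drawn: `O=[C:5]([N:3]=[N+:4]=[N-:9])[C:2]1(c2cc(F)cc(F)c2)CC1>>[N:9]#[N:4].O=[C:5]=[N:3][C:2]1(c2cc(F)cc(F)c2)CC1`. C2 sits in a three-membered ring and also carries a phenyl ring with two fluorine atoms. C5 is the carbonyl carbon, bonded to C2 and to N3. N3 opens the azide chain that runs on through N4 to N9. On the right I see dinitrogen and an isocyanate. So C2-C5 breaks, C2-N3 forms and N3-N4 breaks. C5-N3 rises to a double bond, and N4-N9 rises to a triple bond.

As drawn, from left to right, this step is a Curtius rearrangement.

Before any number, I set down what a forecaster reasoned from these structures alone. The forecaster reasoned that a fully substituted carbon on a three-membered ring should migrate readily. It thought the aryl ring would lend C2 some help. It expected the two fluorine atoms to blunt that help. The forecaster expected a cost as well, from the twist that brings C2 to N3. For the energy of the whole step, the forecaster expected a strong driving force from the release of dinitrogen. It reasoned that the isocyanate unit would be a low-energy arrangement compared with the azide.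

Now I need real energies. The level is ωB97M-V/def2-TZVP//B3LYP-D3(BJ)/def2-SVP in the gas phase and the energies are given in electronic energy, unless something else is named; a barrier is counted from the reactant at its lowest located minimum.

I take the saddle point next. The calculation gives a 30.7 kcal/mol barrier in electronic energy above the reactant at its lowest located minimum at ωB97M-V/def2-TZVP//B3LYP-D3(BJ)/def2-SVP in the gas phase.

The blind forecast of 27.0 kcal/mol for the barrier in electronic energy above the reactant at its lowest located minimum at ωB97M-V/def2-TZVP//B3LYP-D3(BJ)/def2-SVP in the gas phase came out 3.7 kcal/mol too low.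

I keep the geometries and change the method. Keeping the structures of the saddle point and of the minima on both sides as B3LYP-D3(BJ)/def2-SVP gave them, the barrier in electronic energy above the reactant at its lowest located minimum in the gas phase is 38.5 kcal/mol at B3LYP-D3(BJ)/def2-SVP, 33.5 kcal/mol at B3LYP/6-31G(d), 32.9 kcal/mol at B3LYP-D3(BJ)/def2-TZVP, 41.4 kcal/mol at ωB97X-D/def2-SVP and 30.7 kcal/mol at ωB97M-V/def2-TZVP.

I count each shift from the geometry's own level, one at a time. Going from B3LYP-D3(BJ)/def2-SVP to B3LYP/6-31G(d)//B3LYP-D3(BJ)/def2-SVP, in electronic energy in the gas phase, lowers the barrier, counted from the reactant at its lowest located minimum, by 5.0 kcal/mol. Next, going from B3LYP-D3(BJ)/def2-SVP to B3LYP-D3(BJ)/def2-TZVP//B3LYP-D3(BJ)/def2-SVP, in electronic energy in the gas phase, lowers the barrier, counted from the reactant at its lowest located minimum, by 5.5 kcal/mol. And then, going from B3LYP-D3(BJ)/def2-SVP to ωB97X-D/def2-SVP//B3LYP-D3(BJ)/def2-SVP, in electronic energy in the gas phase, raises the barrier, counted from the reactant at its lowest located minimum, by 2.9 kcal/mol.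

That leaves where the step leads. The path ends at a -52.4 kcal/mol reaction energy in electronic energy between the minima at the two ends of the path at ωB97M-V/def2-TZVP//B3LYP-D3(BJ)/def2-SVP in the gas phase. I also note a -44.4 kcal/mol reaction energy in electronic energy between the minima at the two ends of the path at B3LYP-D3(BJ)/def2-SVP in the gas phase. The calculation adds a -49.8 kcal/mol reaction energy in electronic energy between the separate, relaxed molecules of the two sides at ωB97M-V/def2-TZVP//B3LYP-D3(BJ)/def2-SVP in the gas phase.

The blind forecast of -22.0 kcal/mol for the reaction energy in electronic energy between the separate, relaxed molecules of the two sides at ωB97M-V/def2-TZVP//B3LYP-D3(BJ)/def2-SVP in the gas phase came out 27.8 kcal/mol too high.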